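Which groups sit on the reacting atoms of `CC[C:1]#[N+:3][CH-:2][C:6](C)=[CH2:5]>>CC[C:1]1=[N:3][CH:2]=[C:6](C)[CH2:5]1`? An ethyl group sits on C1, a methyl group sits on C6, and C5 is a methylene end. C2 carries one hydrogen.

As drawn, from left to right, this step is a 1,5-electrocyclisation of a C-vinyl nitrile ylide.

Where are the formal charges in `[CH2:5]=[C:6](C)[CH-:2][N+:3]#[C:1]CC`? N3 bears the positive charge and C2 the negative one. N3 is triply bonded to C1 and singly bonded to C2, and C2 is singly bonded to C6, which is doubly bonded to C5.

Which bonds change? C1-C5 forms, joining the two ends of the chain. C1-N3 drops to a double bond, C6-C5 drops to a single bond, and C2-C6 rises to a double bond.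

What is new in `CC[C:1]1=[N:3][CH:2]=[C:6](C)[CH2:5]1`? It has a five-membered ring, and it is neutral, with C5 as the ring methylene.

Geometries from B3LYP-D3(BJ)/def2-SVP; on them electronic energies in the gas phase, barriers from the reactant at its lowest located minimum.

This step's barrier reads 13.6 kcal/mol at M06-2X/def2-TZVP and 10.6 kcal/mol at ωB97M-V/def2-TZVP, a move by -3.0 kcal/mol. In its class 145 steps are computed alike, median move -3.0 kcal/mol; eight of ten of those steps lie between -3.4 kcal/mol and -2.6 kcal/mol: this step lies inside that span.

What carries over to a next step computed alike is the barrier at M06-2X/def2-TZVP plus the class's median, with an allowance of 0.4 kcal/mol, as an estimate of the barrier at ωB97M-V/def2-TZVP: the sum lay that near in eight of ten or more of the steps counted. If nothing is added, this step's barrier at M06-2X/def2-TZVP is 3.0 kcal/mol off the one at ωB97M-V/def2-TZVP; counting the median in, the sum is 10.6 kcal/mol, the distance 0.0 kcal/mol: within the allowance. This step is itself among the 145 steps counted.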